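A forecast made from the drawing alone starts from the structures and from the bonds that change; no energy, no length and no orbital of the calculation stood before the forecaster. What lay in view was the reaction `O=C(c1cccc([C:1]#[N+:2][S-:7])c1)C(F)(F)F.CO[CH:5]=[CH2:9]>>CO[C@H:5]1[C:1](c2cccc(C(=O)C(F)(F)F)c2)=[N:2][S:7][CH2:9]1`. The step drawn here, read from left to right, is a 1,3-dipolar cycloaddition of a nitrile sulfide to an alkene. Partner A is `O=C(c1cccc([C:1]#[N+:2][S-:7])c1)C(F)(F)F`, which bears C1, N2 and S7, and partner B is `[CH2:9]=[CH:5]OC`, which bears C5 and C9.

C1 carries the aryl ring and is joined by a triple bond to N2, which bears a formal positive charge. S7, bound to N2, bears a formal negative charge. The aryl ring holds a trifluoroacetyl group meta to C1, and that group is drawn unchanged on both sides of the reaction. In partner B a double bond joins C5 and C9; C5 bears the methoxy group, and C9 is the terminal methylene end. C1-C5 and S7-C9 are the two new bonds, C1-N2 drops to a double bond, and C5-C9 drops to a single bond. The product holds a five-membered ring with one nitrogen and one sulfur.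

The forecaster reasoned that the trifluoroacetyl group should make partner A a good electrophile. The methoxy group was expected to make partner B a strong donor with C9 as its nucleophilic end. The forecaster judged that this match should reduce the electronic part of the barrier. It reasoned that joining two molecules should add an entropic penalty to the free energy. Because sulfur is a large atom, S7-C9 was expected to look long in absolute terms. The forecaster expected C1-C5 to be the longer of the two forming bonds at the transition state. The forecaster concluded that both forming bonds would still be long and the reactants little distorted, and that the transition state would be early.

The calculation locates a saddle point with a single imaginary frequency of 399i cm-1, and along the path the bonds change in one stage. The optimised structure has C1-C5 measuring 2.20 Å at the transition state. The forecast of 2.50 Å for C1-C5 came out 0.30 Å too long. At the sulfur end the same structure has S7-C9 measuring 2.67 Å. The forecast of 2.35 Å for S7-C9 came out 0.32 Å too short. The closed ring has C1-C5 measuring 1.54 Å at the product end of the path and S7-C9 measuring 1.85 Å.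

How far have the bonds come at the saddle point? Bond orders are Wiberg bond orders in the IAO basis and charges are IAO charges, at B3LYP-D3(BJ)/def2-SVP. The new bonds show a bond order of 0.32 for C1-C5 at the transition state and a bond order of 0.29 for S7-C9, and the old bonds of the two partners show a bond order of 2.07 for C1-N2 and a bond order of 1.55 for C5-C9. C1-C5 has covered 33% of the way to its product bond order, and S7-C9 has covered 30% of the way to its product bond order. On average the two forming bonds stand at 32% of their change in bond order. The blind forecast that the transition state would be early holds: the transition state is early.

The motion across the saddle point has its own measure: C1-C5 makes up 71% of the stretching of the two forming bonds in the imaginary mode, and S7-C9 makes up 29% of the stretching of the two forming bonds in the imaginary mode. Turning to the orbitals of the separate partners, the calculation places the HOMO of partner B at -6.3 eV at B3LYP-D3(BJ)/def2-SVP and the LUMO of partner A at -3.0 eV at B3LYP-D3(BJ)/def2-SVP. The gap from the HOMO of partner B to the LUMO of partner A at B3LYP-D3(BJ)/def2-SVP, 3.3 eV, is smaller than the gap from the HOMO of partner A to the LUMO of partner B at B3LYP-D3(BJ)/def2-SVP, 7.0 eV. Between the partners at the saddle point, partner B has given up 0.04 e of charge at the transition state, and partner A has taken up 0.04 e of charge at the transition state.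

For the energies of the step, unless something else is named, an energy here is a free energy (harmonic, 1 M) at ωB97M-V/def2-TZVP on geometries from B3LYP-D3(BJ)/def2-SVP in the gas phase, and a barrier is counted from the separated molecules. The cost of reaching the saddle point divides into distortion and interaction: the 19.3 kcal/mol of electronic energy to distort partner A, the 7.4 kcal/mol of electronic energy to distort partner B and the electronic interaction energy of -20.4 kcal/mol between them add up to the barrier of 6.3 kcal/mol in electronic energy above the separated molecules at B3LYP-D3(BJ)/def2-SVP in the gas phase. Comparing the two partners, the electronic distortion energy of partner B at B3LYP-D3(BJ)/def2-SVP in the gas phase, 7.4 kcal/mol, is smaller than that of partner A, 19.3 kcal/mol. The balance of the whole step is a reaction energy in free energy (harmonic, 1 M) between the separate, relaxed molecules of the two sides at ωB97M-V/def2-TZVP//B3LYP-D3(BJ)/def2-SVP in the gas phase that comes to -34.8 kcal/mol. The climb to the saddle point comes out as a barrier of 23.2 kcal/mol in free energy (harmonic, 1 M) above the separated molecules at ωB97M-V/def2-TZVP//B3LYP-D3(BJ)/def2-SVP in the gas phase. The blind forecast of 20.0 kcal/mol for the barrier in free energy (harmonic, 1 M) above the separated molecules at ωB97M-V/def2-TZVP//B3LYP-D3(BJ)/def2-SVP in the gas phase came out 3.2 kcal/mol too low.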